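Start with the drawing: `Br[c:7]1o[cH:4][cH:5][cH:1]1.C1COC([CH:6]=[O:9])O1>>Br[C@:7]12O[C@H:4]([CH:5]=[CH:1]1)[C@H:6](C1OCCO1)[O:9]2`. The furan ring has a bromine on C7, one of the two carbons flanking the ring oxygen. The other flanking carbon, C4, carries only a hydrogen. The partner `[O:9]=[CH:6]C1OCCO1` is an aldehyde, and its carbonyl carbon C6 bears a five-membered ring with two oxygens. Two bonds form: C4-C6 forms at one end of the furan, C7-O9 forms at the other. C6-O9, C4-C5 and C1-C7 each drop to a single bond, and C5-C1 rises to a double bond. The second member is the same reaction with a methoxy group in place of the bromine, `CO[c:7]1[cH:1][cH:5][cH:4]o1`, and the aldehyde stays as it is. The one change sits directly on C7, an atom that gains a bond.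

From these structures one would expect the furan to feed electrons into the carbonyl, with the carbonyl carbon as the electrophilic end. C7 would then carry positive charge at the transition state. The forecaster reasoned that the methoxy lone pair would make the furan a stronger donor and would help C7 carry that charge. The forecaster judged that bromine would do neither effectively. The forecaster concluded that the methoxy member should reach its transition state at the lower energy, and it guessed a definite size for the gap.

Now the barriers. The setting, unless another is named: electronic energy, ωB97M-V/def2-TZVP//B3LYP-D3(BJ)/def2-SVP, the gas phase, with a barrier measured from the separated molecules. The blind forecast that the methoxy member would have the lower barrier holds: the barrier in electronic energy above the separated molecules at ωB97M-V/def2-TZVP//B3LYP-D3(BJ)/def2-SVP in the gas phase for the methoxy member, 8.4 kcal/mol, is lower than that for the bromo member, 18.3 kcal/mol. Member against member, the barrier in electronic energy above the separated molecules at ωB97M-V/def2-TZVP//B3LYP-D3(BJ)/def2-SVP in the gas phase of the bromo member lies 9.9 kcal/mol above that of the methoxy member. The blind forecast of 4.0 kcal/mol for the gap by which the methoxy member would lie below the other, both barriers taken in electronic energy above the separated molecules at ωB97M-V/def2-TZVP//B3LYP-D3(BJ)/def2-SVP in the gas phase, came out 5.9 kcal/mol too small.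

Now look inside each transition state. In both members the reacting atoms form a ring of six atoms, in the endo arrangement. The bond orders are of Wiberg's kind, in the IAO basis and the charges are IAO charges, at B3LYP-D3(BJ)/def2-SVP. The changed group sits on C7, and the bond to ask about is C7-O9. At the transition state of the bromo member, C7-O9 is less advanced than C4-C6. Turning to the methoxy member, at the transition state of the methoxy member, C4-C6 is further along than C7-O9. How far has the bond-making come? On average the two forming bonds stand at 50% of their change in bond order at the transition state of the bromo member, and on average the two forming bonds stand at 45% of their change in bond order at the transition state of the methoxy member. The transition state is central in both members. How evenly do C4-C6 and C7-O9 change? The synchronicity at the transition state of the methoxy member, 0.51, is smaller than that at the transition state of the bromo member, 0.66. Where the step ends is worth a look as well. The reaction energy in electronic energy between the separate, relaxed molecules of the two sides at ωB97M-V/def2-TZVP//B3LYP-D3(BJ)/def2-SVP in the gas phase for the bromo member, -4.0 kcal/mol, is higher than that for the methoxy member, -10.0 kcal/mol.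

Now C7, the atom that carries the group. The charge on C7 at the transition state of the bromo member, 0.21 e, is more negative than that at the transition state of the methoxy member, 0.48 e. The two carbons of C4-C6 come next. The two members are about the same in the charge on C4 and the charge on C6, all at the transition state. The carbonyl oxygen remains. The charge on O9 at the transition state of the methoxy member, -0.59 e, is more negative than that at the transition state of the bromo member, -0.53 e. Does the charge on O9 at the transition state go along with the barrier in this pair? In this pair the lower barrier in electronic energy above the separated molecules at ωB97M-V/def2-TZVP//B3LYP-D3(BJ)/def2-SVP in the gas phase goes with the more negative charge on O9 at the transition state.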